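What does the step `Cl[C:6]1=[CH:4]C[CH:7]=[CH:2]1.N#C[C:5]#[C:1]C#N>>N#C[C:5]1=[C:1](C#N)[C@H:7]2C[C@@H:4]1[C:6](Cl)=[CH:2]2` build from its two reactants, and which bonds are new on the product side?

The step drawn here, read from left to right, is a Diels-Alder reaction with an alkyne as the dienophile.

In the diene `Cl[C:6]1=[CH:4]C[CH:7]=[CH:2]1`, a chlorine atom sits on C6, next to C4, one of the two ring carbons that take a new bond; C4 and C7, the other one, each carry one hydrogen, and a methylene group links them. The ring has five carbons, with the double bonds C4-C6 and C2-C7 joined through the C6-C2 single bond. The alkyne `N#C[C:5]#[C:1]C#N` has a cyano group on each of C5 and C1, the two carbons of its triple bond. The product `N#C[C:5]1=[C:1](C#N)[C@@H:7]2[CH:2]=[C:6](Cl)[C@H:4]1C2` is a bicyclic compound with seven ring carbons: the bridgeheads C4 and C7 are linked by the methylene group as a one-carbon bridge, by C6 and C2 as one two-carbon bridge, and by C5 and C1 as the other. The new single bonds are C4-C5 and C7-C1, and no bond is lost entirely. C4-C6 drops to a single bond, C2-C7 drops to a single bond, and C6-C2 rises to a double bond. C5-C1, a triple bond in the alkyne, is a double bond in the product. Bridgehead C4 has the chlorine-bearing C6 and the cyano-bearing C5 as neighbours; bridgehead C7 has C2, which bears a hydrogen, and the cyano-bearing C1.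

Reaction energies are differences between the separate, relaxed molecules of the two sides; electronic energies in the gas phase are used throughout; one set of geometries, optimised at B3LYP-D3(BJ)/def2-SVP, serves both levels. From B3LYP/def2-SVP to B3LYP-D3(BJ)/def2-SVP this step's reaction energy goes from -31.0 kcal/mol to -39.5 kcal/mol: the reaction energy shifts by -8.5 kcal/mol. Within the class, over 121 counted steps, the shift has its median at -8.6 kcal/mol; -10.8 kcal/mol to -6.9 kcal/mol holds eight of ten; this step is among those counted and lies inside that span. With a further step of this class in hand, the estimate of the reaction energy at B3LYP-D3(BJ)/def2-SVP is the value at B3LYP/def2-SVP less 8.6 kcal/mol, allowing 2.2 kcal/mol, as far as that span reaches from the median; the margin tells how well the one level can stand in for the other in this class, not how accurate either is. On this step: -31.0 kcal/mol less 8.6 kcal/mol gives -39.6 kcal/mol, where B3LYP-D3(BJ)/def2-SVP gives -39.5 kcal/mol; the difference, 0.1 kcal/mol, is inside the margin.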